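In `C=[CH:5][O:1]/[N:6]=C\N`, C5 is the inner carbon of a vinyl group and carries the methylene end as its neighbour. C5 is bonded to O1, O1 is bonded to N6, and N6 is doubly bonded to a carbon that bears an amino group. The step as drawn is `C=[CH:5][O:1]/[N:6]=C\N>>C=[CH:5]/[N+:6](=C/N)[O-:1]`. C5-N6 forms and C5-O1 breaks, while O1 and N6 stay joined to each other. The vinyl group thus passes from oxygen to nitrogen, and the drawn product `C=[CH:5]/[N+:6]([O-:1])=C/N` has a formal positive charge on N6 and a formal negative charge on O1.

From these structures one would expect C5 to travel across the directly bonded pair O1 and N6. The forecaster pictured a tight transition state with C5 keeping partial overlap with O1 while reaching N6. Such a geometry should be costly, and the orbital phases of this shift should match poorly. The forecaster argued that the vinyl unit at C5 would offer some delocalization, and it reasoned that the amino group would push electron density toward N6. The oxygen was expected to be a good leaving partner for the carbon. The forecaster judged that the geometric cost would outweigh these aids. The forecaster reasoned that the two bonds would change together, since they share the migrating atom. It expected a central transition state and a path running in one stage.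

Energies and bond orders along the path need their conventions. Barriers are counted from the minimum at the reactant end of the path; unless something else is named they are given in electronic energy, in the gas phase, at B3LYP-D3(BJ)/def2-SVP. By bond order is meant the Wiberg bond order in the IAO basis. For C5 and its two partners N6 and O1, the calculation finds that 1% into the stretch of the path in which the bonds change, the electronic energy at B3LYP-D3(BJ)/def2-SVP in the gas phase stands at 16.1 kcal/mol above the minimum at the reactant end of the path; C5-N6 is 2.10 Å long (bond order 0.03), C5-O1 is 1.39 Å long (0.97). Do C5-N6 and C5-O1 change together or one after the other? C5-N6 is half changed at 53% of the stretch of the path in which the bonds change, and C5-O1 is half changed at 61% of that stretch. The blind forecast that the two bonds would change together along the path has the numbers leaning against it: they put C5-N6 ahead, though not by enough on every measure for a firm call. Turning to the shape of the path: the forecast that the path would run in one stage holds: the path runs in one stage.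

Where does the transition state lie? The transition state lies at 63% of the stretch of the path in which the bonds change. The blind forecast that the transition state would be central does not hold: judged by how far the bond changes have come, the transition state is late. The saddle point carries a 60.1 kcal/mol barrier in electronic energy above the minimum at the reactant end of the path at B3LYP-D3(BJ)/def2-SVP in the gas phase. The same saddle point carries a 60.8 kcal/mol barrier in electronic energy above the minimum at the reactant end of the path at ωB97M-V/def2-TZVP//B3LYP-D3(BJ)/def2-SVP in the gas phase. On the height of the climb, the blind forecast of 38.0 kcal/mol for the barrier in electronic energy above the minimum at the reactant end of the path at B3LYP-D3(BJ)/def2-SVP in the gas phase came out 22.1 kcal/mol too low. Back at C5, N6 and O1, the optimised path shows that 63% into the stretch of the path in which the bonds change, the electronic energy at B3LYP-D3(BJ)/def2-SVP in the gas phase stands at 60.1 kcal/mol above the minimum at the reactant end of the path; C5-N6 is 1.57 Å long (bond order 0.68), C5-O1 is 1.66 Å long (0.52). At 63% of that stretch the path is not yet at its end: the energy there lies 51.3 kcal/mol above the minimum at the product end of the path. The calculation gives a reaction energy of 8.8 kcal/mol in electronic energy between the minima at the two ends of the path at B3LYP-D3(BJ)/def2-SVP in the gas phase.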